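`N#Cc1cccc(/[CH:4]=[CH:7]/[CH2:1][O:8][CH:9]=[CH2:3])c1`

Six atoms make up the ring in which the bonds change: C3, C9, O8, C1, C7 and C4. In the reactant `N#Cc1cccc(/[CH:4]=[CH:7]/[CH2:1][O:8][CH:9]=[CH2:3])c1` these atoms lie along an open chain, a vinyl group on O8 at one end and the carbon that bears the cyanophenyl ring, C4, at the other. The product is `N#Cc1cccc([C@@H:4]([CH2:3][CH:9]=[O:8])[CH:7]=[CH2:1])c1`.

What has to happen along that chain? C3-C4 forms and O8-C1 breaks. C9-O8 rises to a double bond, which gives the aldehyde, and C1-C7 rises to a double bond, which gives the terminal vinyl group. C3-C9 drops to a single bond, and C7-C4 drops to a single bond. At the saddle point the six reacting atoms are arranged as a chair.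

How high does this saddle point lie, and in which sense of the word barrier? A convention comes before any value: unless something else is named, an energy here is an electronic energy at ωB97M-V/def2-TZVP on geometries from B3LYP-D3(BJ)/def2-SVP in the gas phase, and a barrier is counted from the reactant at its lowest located minimum. With that settled, the calculation gives a barrier in electronic energy above the reactant at its lowest located minimum at ωB97M-V/def2-TZVP//B3LYP-D3(BJ)/def2-SVP in the gas phase that comes to 34.2 kcal/mol.

What does the vibration of the nuclei add to this? Zero-point energy is the vibrational energy that a molecule keeps even in its lowest vibrational state. Once it is included, the same saddle point has a barrier in electronic energy with zero-point energy above the reactant at its lowest located minimum at ωB97M-V/def2-TZVP//B3LYP-D3(BJ)/def2-SVP in the gas phase that comes to 32.7 kcal/mol.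

What comes with the thermal terms? The computed frequencies lead to a barrier in enthalpy above the reactant at its lowest located minimum at ωB97M-V/def2-TZVP//B3LYP-D3(BJ)/def2-SVP in the gas phase that comes to 32.2 kcal/mol. At the geometry's own level, going from electronic energy to enthalpy at B3LYP-D3(BJ)/def2-SVP in the gas phase lowers the barrier, counted from the reactant at its lowest located minimum, by 1.9 kcal/mol.

And the free energy? With all modes taken as harmonic, the step has a barrier in free energy (harmonic, 1 atm) above the reactant at its lowest located minimum at ωB97M-V/def2-TZVP//B3LYP-D3(BJ)/def2-SVP in the gas phase that comes to 34.1 kcal/mol.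

Does the treatment of the low modes matter here? With that treatment changed, the result is a barrier in free energy (low modes after Grimme, 1 atm) above the reactant at its lowest located minimum at ωB97M-V/def2-TZVP//B3LYP-D3(BJ)/def2-SVP in the gas phase that comes to 33.5 kcal/mol.

Does the standard state matter for a step with one molecule on each side? For the other standard state the calculation finds a barrier in free energy (low modes after Grimme, 1 M) above the reactant at its lowest located minimum at ωB97M-V/def2-TZVP//B3LYP-D3(BJ)/def2-SVP in the gas phase that comes to 33.5 kcal/mol.

What remains is the level of theory, with the geometries kept as they are. Side by side, the barrier in electronic energy above the reactant at its lowest located minimum in the gas phase, always with the saddle point and the minima on both sides as optimised at B3LYP-D3(BJ)/def2-SVP, comes to 28.9 kcal/mol at B3LYP-D3(BJ)/def2-SVP, 26.6 kcal/mol at B3LYP-D3(BJ)/6-31G(d), 35.7 kcal/mol at M06-2X/def2-TZVP, 34.4 kcal/mol at ωB97X-D/def2-TZVP and 34.2 kcal/mol at ωB97M-V/def2-TZVP.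

How does each stand against the level of the geometry? For one basis set exchanged, set against B3LYP-D3(BJ)/def2-SVP, B3LYP-D3(BJ)/6-31G(d)//B3LYP-D3(BJ)/def2-SVP lowers the barrier, counted from the reactant at its lowest located minimum, by 2.3 kcal/mol, both in electronic energy in the gas phase. For a second functional, set against B3LYP-D3(BJ)/def2-SVP, ωB97X-D/def2-TZVP//B3LYP-D3(BJ)/def2-SVP raises the barrier, counted from the reactant at its lowest located minimum, by 5.4 kcal/mol, both in electronic energy in the gas phase. For a third, set against B3LYP-D3(BJ)/def2-SVP, M06-2X/def2-TZVP//B3LYP-D3(BJ)/def2-SVP raises the barrier, counted from the reactant at its lowest located minimum, by 6.8 kcal/mol, both in electronic energy in the gas phase.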